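Student: Which bonds change in `Cl[Si:8]Cl.C[SiH:1](C)c1cccc(F)c1>>C[Si:1](C)(c1cccc(F)c1)[SiH:8](Cl)Cl`, and what does the step cost?

Tutor: Start with the labels. Si8-Si1 forms, Si8-H1 forms and Si1-H1 breaks, so three bonds are involved, two new and one lost. The step drawn here, read from left to right, is an insertion of a silylene into the Si-H bond of a hydrosilane. Partner A is `Cl[Si:8]Cl`, which bears Si8, and partner B is `C[SiH:1](C)c1cccc(F)c1`, which bears Si1 and H1.

Now look at what surrounds the reacting atoms. Si8 carries two chlorine atoms and nothing else, and it keeps both of them. Si1 carries two methyl groups, the fluorophenyl ring and H1, and it keeps the methyl groups and the ring. H1 moves from Si1 to Si8, and Si1 and Si8 end up joined, so Si8 ends with four neighbours and Si1 still has four.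

That leaves several open questions. Does the path pass through an intermediate, or does it run straight from the two molecules to the product? How long are the three bonds at the saddle point? How far has each one travelled there? Which frontier orbitals of the two partners stand closest in energy? How high is the climb, and where does it end?

On the shape of the route, the path runs in one stage. The optimised saddle point has lengths of 2.45 Å for Si8-Si1 and 1.66 Å for Si8-H1 and 1.78 Å for Si1-H1 at the transition state. For scale, look at the two ends of the path. The bond that breaks begins at an Si1-H1 distance of 1.55 Å at the reactant end of the path, and the two new bonds finish with an Si8-Si1 distance of 2.34 Å at the product end of the path and an Si8-H1 distance of 1.49 Å.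

By bond order is meant the Wiberg bond order in the IAO basis, at B3LYP-D3(BJ)/def2-SVP. In those terms the saddle point carries an Si8-Si1 bond order of 0.56 at the transition state, an Si8-H1 bond order of 0.62 and an Si1-H1 bond order of 0.30. On average the three forming and breaking bonds stand at 56% of their change in bond order. Alongside that stands a synchronicity of 0.99 at the transition state. The transition state is central.

Next, the frontier orbitals of the two partners: the gap from the HOMO of partner B to the LUMO of partner A at B3LYP-D3(BJ)/def2-SVP, 3.9 eV, is smaller than the gap from the HOMO of partner A to the LUMO of partner B at B3LYP-D3(BJ)/def2-SVP, 6.7 eV.

Now the height of the climb. The setting, unless another is named: free energy (low modes after Grimme, 1 M), ωB97M-V/def2-TZVP//B3LYP-D3(BJ)/def2-SVP, the gas phase, with a barrier measured from the separated molecules. In the calculation the step has a barrier that comes to 24.4 kcal/mol in free energy (low modes after Grimme, 1 M) above the separated molecules at ωB97M-V/def2-TZVP//B3LYP-D3(BJ)/def2-SVP in the gas phase. The step ends with a -20.7 kcal/mol reaction energy in free energy (low modes after Grimme, 1 M) between the separate, relaxed molecules of the two sides at ωB97M-V/def2-TZVP//B3LYP-D3(BJ)/def2-SVP in the gas phase.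

One more question remains: what does it cost, in electronic energy, to bend each partner into its shape at the saddle point? The electronic distortion energy of partner B at B3LYP-D3(BJ)/def2-SVP in the gas phase, 29.5 kcal/mol, is larger than that of partner A, 0.7 kcal/mol. The interaction between the bent partners enters as well. The 0.7 kcal/mol of electronic energy to distort partner A, the 29.5 kcal/mol of electronic energy to distort partner B and the electronic interaction energy of -18.6 kcal/mol between them add up to the barrier of 11.6 kcal/mol in electronic energy above the separated molecules at B3LYP-D3(BJ)/def2-SVP in the gas phase.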